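How far does the barrier of this step depend on the calculation, and what do I allow for on a next step like it?

Begin with the groups on the reacting atoms, as they are drawn in `[CH:9]#[N+:2][CH2-:3].C[C:6]#[C:1]C1OCCO1>>C[C:6]1=[C:1](C2OCCO2)[CH2:3][N:2]=[CH:9]1`.

As drawn, from left to right, this step is a 1,3-dipolar cycloaddition of a nitrile ylide to an alkyne.

The nitrile ylide is a small molecule with two reacting ends. C9 bears one hydrogen and is triple-bonded to N2, which carries the formal positive charge. C3 is a methylene end with the formal negative charge. The alkyne has a different group on each of its carbons. C6 bears a methyl group, and C1 bears a cyclic acetal, attached through the carbon between that ring's two oxygen atoms. The acetal ring has five members: two oxygens and three carbons.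

Two bonds form: C9-C6 joins the hydrogen-bearing end of the ylide to the methyl-bearing alkyne carbon, and C3-C1 joins the methylene end to the acetal-bearing alkyne carbon. New in the product is a five-membered ring of four carbons and one nitrogen, with a carbon-nitrogen double bond. C6-C1, a triple bond in the alkyne, is the ring's carbon-carbon double bond, and it carries the methyl group and the acetal.

Gas phase, electronic energies, barriers from the complex of the two partners; the geometries come from B3LYP-D3(BJ)/def2-SVP.

The barrier of this step: 13.4 kcal/mol at B3LYP-D3(BJ)/def2-SVP; 13.2 kcal/mol at B3LYP-D3(BJ)/def2-TZVP; the move, -0.2 kcal/mol.

The moves of 61 steps computed alike in its class have the median +0.4 kcal/mol; eight of ten moves range from -0.1 kcal/mol to +0.6 kcal/mol: this step lies under the lower end of that span.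

The class's median move is small, +0.4 kcal/mol, so it is the allowance that counts; for a next step computed alike expect the barrier at B3LYP-D3(BJ)/def2-TZVP within 0.5 kcal/mol of its barrier at B3LYP-D3(BJ)/def2-SVP plus the class's median: it held in eight of ten or more of these steps.

With no median added, this step's two barriers, 13.4 kcal/mol and 13.2 kcal/mol, are 0.2 kcal/mol apart; counting the median in, the sum is 13.8 kcal/mol, the distance 0.6 kcal/mol: outside the allowance; on this step the median added makes the miss larger, not smaller.

The 61 steps counted include this step.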